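Let us begin with what the forecaster could see, and what not. It saw the structures, the bonds that change, the level, the medium and the question asked. It saw no number from the calculation. You start from the same place, so look at the step as drawn: `COC(=O)[C:3]([C:1](C1CCCC1)=[CH2:4])=[N+:5]=[N-:7]>>COC(=O)[C:3]1=[C:1](C2CCCC2)[CH2:4][N:7]=[N:5]1`.

As drawn, from left to right, this step is a 1,5-electrocyclisation of a vinyldiazo compound to a 3H-pyrazole.

Now read the left side with me. C3 carries the ester group and the diazo group, C1 carries the cyclopentyl group, and C4 is the methylene end of the alkene. N5 bears the formal positive charge, and N7, the terminal nitrogen, bears the formal negative one. What happens on the right side? C4-N7 forms, C1-C3 rises to a double bond, and C4-C1 and C3-N5 each drop to a single bond. The product holds a five-membered ring. In that ring, C4 is the one carbon that carries hydrogens.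

What would you make of these groups? The forecaster reasoned that the ester on C3 would spread the negative charge of the diazo carbon, which would steady the reactant and raise the barrier somewhat. The forecaster reasoned that the cyclopentyl group on C1 would press against the ester in the bent shape needed for closure, and that this would add to the barrier. The methylene end at C4 should be open to the incoming nitrogen, so the forecaster expected no extra cost at that end. The forecaster guessed a figure for the barrier from these three points. It reasoned that C4-N7 would be partly formed at the transition state, and it guessed a distance from the length of the finished bond. The forecaster concluded that the transition state would be central, with the new bond partly formed and the pi system partly reorganised.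

Now we turn to the calculation. For everything that comes next, the level is ωB97X-D/def2-TZVP//B3LYP-D3(BJ)/def2-SVP in the gas phase and the energies are given in free energy (low modes after Grimme, 1 M), unless something else is named; a barrier is counted from the minimum at the reactant end of the path.

How does the closure run? The path runs in one stage.

How high is the climb from `C=C(C(=[N+]=[N-])C(=O)OC)C1CCCC1`? The calculation gives a barrier in free energy (low modes after Grimme, 1 M) above the minimum at the reactant end of the path at ωB97X-D/def2-TZVP//B3LYP-D3(BJ)/def2-SVP in the gas phase that comes to 26.6 kcal/mol. The blind forecast of 22.0 kcal/mol for the barrier in free energy (low modes after Grimme, 1 M) above the minimum at the reactant end of the path at ωB97X-D/def2-TZVP//B3LYP-D3(BJ)/def2-SVP in the gas phase lies 4.6 kcal/mol under the calculated value.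

And what of the step as a whole, from `C=C(C(=[N+]=[N-])C(=O)OC)C1CCCC1` to `COC(=O)C1=C(C2CCCC2)CN=N1`? Here the calculation has a -10.5 kcal/mol reaction energy in free energy (low modes after Grimme, 1 M) between the minima at the two ends of the path at ωB97X-D/def2-TZVP//B3LYP-D3(BJ)/def2-SVP in the gas phase.

Next, the geometry. How long is the new bond? The optimised structures have C4-N7 at 1.47 Å at the product end of the path and C4-N7 at 2.17 Å at the transition state. The forecast of 2.15 Å for C4-N7 is 0.02 Å shorter than the calculated value and counts as a hit.

Now we come to the electrons. By bond order is meant the Wiberg bond order in the IAO basis, by charge the IAO charge, at B3LYP-D3(BJ)/def2-SVP. Take the new bond again, and you find C4-N7 with a bond order of 0.44 at the transition state. C4-N7 stands at 41% of its change in bond order. Along the chain, the calculation shows C1-C3 with a bond order of 1.32, C4-C1 with a bond order of 1.43 and N5-N7 with a bond order of 2.14.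

Where does that leave the transition state on the path? The blind forecast that the transition state would be central holds: the transition state is central.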